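A: The bonds to account for stand in `CO[B:2](OC)[CH2:9][C:7](c1cccc([N+](=O)[O-])c1)=[O:4]>>CO[B:2](OC)[O:4][C:7](c1cccc([N+](=O)[O-])c1)=[CH2:9]`. B2-O4 forms and B2-C9 breaks.

B: What happens along the chain between those two atoms?

A: C9-C7 rises to a double bond and C7-O4 drops to a single bond, as drawn. The two methoxy groups on B2 and the ring with its nitro group on C7 appear on both sides of the arrow unchanged.

B: So boron starts on carbon and ends on the oxygen of the former ketone. What is the class of this step?

A: As drawn, from left to right, this step is a 1,3-shift of boron from carbon to oxygen in an alpha-boryl ketone.

B: Where was the geometry found?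

A: The saddle point and the minima on both sides were optimised at B3LYP-D3(BJ)/def2-SVP, and each other level is a single point on those geometries. The level is B3LYP-D3(BJ)/def2-SVP in the gas phase and the energies are given in electronic energy, unless something else is named; a barrier is counted from the minimum at the reactant end of the path.

B: Then three questions stand open. How high is the barrier? How far does that number differ from level to level? And what separates the two minima at each level?

A: Start with the shifts, taking the single points one at a time. Set against B3LYP-D3(BJ)/def2-SVP, M06-2X/6-311+G(d,p)//B3LYP-D3(BJ)/def2-SVP lowers the barrier, counted from the minimum at the reactant end of the path, by 1.5 kcal/mol, both in electronic energy in the gas phase.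

B: And the next single point?

A: Set against B3LYP-D3(BJ)/def2-SVP, PBE0-D3(BJ)/def2-SVP//B3LYP-D3(BJ)/def2-SVP lowers the barrier, counted from the minimum at the reactant end of the path, by 2.7 kcal/mol, both in electronic energy in the gas phase.

B: The third one?

A: Set against B3LYP-D3(BJ)/def2-SVP, ωB97X-D/def2-TZVP//B3LYP-D3(BJ)/def2-SVP moves the barrier, counted from the minimum at the reactant end of the path, by 0.6 kcal/mol, which counts as about the same, both in electronic energy in the gas phase.

B: Those are differences. What are the barriers themselves, in the same order of levels?

A: In the calculation, the barrier in electronic energy above the minimum at the reactant end of the path in the gas phase, always with the saddle point and the minima on both sides as optimised at B3LYP-D3(BJ)/def2-SVP, comes to 30.3 kcal/mol at B3LYP-D3(BJ)/def2-SVP, 28.8 kcal/mol at M06-2X/6-311+G(d,p), 27.6 kcal/mol at PBE0-D3(BJ)/def2-SVP and 29.7 kcal/mol at ωB97X-D/def2-TZVP.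

B: Now the two ends of the path, level by level, beginning with the level of the geometry.

A: There the calculation has a -9.3 kcal/mol reaction energy in electronic energy between the minima at the two ends of the path at B3LYP-D3(BJ)/def2-SVP in the gas phase. Next comes a -10.9 kcal/mol reaction energy in electronic energy between the minima at the two ends of the path at M06-2X/6-311+G(d,p)//B3LYP-D3(BJ)/def2-SVP in the gas phase.

B: And the two remaining single points?

A: One of them yields a -7.9 kcal/mol reaction energy in electronic energy between the minima at the two ends of the path at PBE0-D3(BJ)/def2-SVP//B3LYP-D3(BJ)/def2-SVP in the gas phase. The last of the series yields a -7.5 kcal/mol reaction energy in electronic energy between the minima at the two ends of the path at ωB97X-D/def2-TZVP//B3LYP-D3(BJ)/def2-SVP in the gas phase.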